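Student: Which way round does this aryl azide add to this alkyne, and how high is the barrier for each orientation?

Tutor: Start with the drawings and look at what sits on each reacting atom. The azide is `FC(F)(F)c1cccc([N:7]=[N+:3]=[N-:2])c1`. N7 carries the aryl ring, and that ring has a trifluoromethyl group at the meta position. N3 is the middle atom of the azide chain, and N2 is its terminal nitrogen, with no substituent at all. The alkyne is `COC(=O)C[C:5]#[CH:4]`. C4 is the terminal carbon and bears a hydrogen. C5 bears a methylene group, and the ester group hangs on that methylene.

Both ends of the azide chain have to bond to the alkyne, and the product is a five-membered ring of three nitrogens and two carbons. There are two ways to join the partners. One path, substituted carbon at substituted nitrogen, is `FC(F)(F)c1cccc([N:7]=[N+:3]=[N-:2])c1.COC(=O)C[C:5]#[CH:4]>>COC(=O)C[c:5]1[n:7](-c2cccc(C(F)(F)F)c2)[n:3][n:2][cH:4]1`, in which N7-C5 and N2-C4 form. The other path, substituted carbon at terminal nitrogen, is `FC(F)(F)c1cccc([N:7]=[N+:3]=[N-:2])c1.COC(=O)C[C:5]#[CH:4]>>COC(=O)C[c:5]1[n:2][n:3][n:7](-c2cccc(C(F)(F)F)c2)[cH:4]1`, in which N7-C4 and N2-C5 form. Read the two rings carefully. In the one, the methylene arm on C5 stands right beside the aryl ring on N7. In the other, C4 with its hydrogen is the neighbour of N7, and the arm on C5 sits next to N2. N3 stays bonded to both N2 and N7 in each ring.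

What might one predict from these drawings alone? The forecaster reasoned that the methylene would insulate the ester group from the triple bond. It thought that a meta trifluoromethyl group would act on the azide only inductively. The forecaster judged that neither partner would have strongly biased orbital coefficients. It expected that the arm on C5 would have to sit beside the aryl ring when C5 bonds to N7, and that this closeness would burden that transition state. The forecaster reasoned that a small, flexible arm would limit the separation. The forecaster expected that the substituted carbon at terminal nitrogen path would have the lower barrier.

For all the energies that come next, the level is ωB97M-V/def2-TZVP//B3LYP-D3(BJ)/def2-SVP in the gas phase, the energies are given in electronic energy and a barrier is counted from the separated molecules, unless something else is named. On the order of the two barriers, the blind forecast that the substituted carbon at terminal nitrogen path would have the lower barrier does not hold: the barrier in electronic energy above the separated molecules at ωB97M-V/def2-TZVP//B3LYP-D3(BJ)/def2-SVP in the gas phase on the substituted carbon at substituted nitrogen path, 16.0 kcal/mol, is lower than that on the substituted carbon at terminal nitrogen path, 20.0 kcal/mol. The blind forecast of 1.3 kcal/mol for the gap by which the substituted carbon at terminal nitrogen path would lie below the other, both barriers taken in electronic energy above the separated molecules at ωB97M-V/def2-TZVP//B3LYP-D3(BJ)/def2-SVP in the gas phase, came out 5.3 kcal/mol too large.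

For the fork as you drew it, the substituted carbon at substituted nitrogen path is favoured over the substituted carbon at terminal nitrogen path, of the paths computed, and the barrier in electronic energy above the separated molecules at ωB97M-V/def2-TZVP//B3LYP-D3(BJ)/def2-SVP in the gas phase of the substituted carbon at substituted nitrogen path lies 4.0 kcal/mol below that of the substituted carbon at terminal nitrogen path.

Now the two rings themselves. The reaction energy in electronic energy between the separate, relaxed molecules of the two sides at ωB97M-V/def2-TZVP//B3LYP-D3(BJ)/def2-SVP in the gas phase on the substituted carbon at terminal nitrogen path, -74.6 kcal/mol, and that on the substituted carbon at substituted nitrogen path, -73.8 kcal/mol, are about the same.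

That sends us to the transition states, and there bond orders are Wiberg bond orders in the IAO basis and charges are IAO charges, at B3LYP-D3(BJ)/def2-SVP. The transition state is early in both paths. The two paths are about the same in the mean share of their change in bond order that the two forming bonds have made and the charge on N2, all at the transition state.

What differs is the balance between the two forming bonds: the synchronicity at the transition state of the substituted carbon at substituted nitrogen path, 0.86, is smaller than that at the transition state of the substituted carbon at terminal nitrogen path, 0.97. At the transition state of the substituted carbon at terminal nitrogen path, N2-C5 and N7-C4 are about equally far along.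

Look next at the reacting atoms one by one. That same saddle point shows N7 with a charge of -0.18 e at the transition state of the substituted carbon at terminal nitrogen path, C4 with a charge of -0.17 e and C5 with a charge of -0.03 e. Its rival shows N7 with a charge of -0.20 e at the transition state of the substituted carbon at substituted nitrogen path, C5 with a charge of 0.01 e and C4 with a charge of -0.21 e.

A final look goes to the barriers from the method that supplied the geometries: the barrier in electronic energy above the separated molecules at B3LYP-D3(BJ)/def2-SVP in the gas phase on the substituted carbon at terminal nitrogen path, 14.1 kcal/mol, is higher than that on the substituted carbon at substituted nitrogen path, 8.6 kcal/mol.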